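How does this open chain become the ring drawn on the right, and what does the barrier of the step come to?

Read the groups off the drawing: in `CC(=O)[NH:9]/[CH:2]=[C:6](/C)C#N>>CC(=O)[N@H+:9]1[CH-:2][C@@:6]1(C)C#N`, N9 bears an acetyl group and one hydrogen, C2 bears one hydrogen, and C6 bears a methyl group and a cyano group. In this step a carbon-nitrogen bond forms and a carbon-carbon double bond becomes a single bond; the steps of its class, steps that start from one molecule, taken from a public data set and computed anew, all share this pattern of bonds between the same elements. Of a structure only the changing bonds, and which of them have an atom in common, decide on membership; 10 non-hydrogen atoms is the largest member's size.

The reactant is a single open chain with no formal charge on any atom. N9 is bonded to C2, C2 is double-bonded to C6, and N9 and C6 have no bond between them, with C2 standing between the two. The carbonyl carbon of the acetyl group is the atom attached to N9, and the carbon of the cyano group is attached to C6. In this step N9-C6 forms, and C6-C2 drops to a single bond. What is new in the product is a three-membered ring of N9, C2 and C6. N9 now bears a formal positive charge, C2 bears a formal negative charge, and C6 is bonded to four non-hydrogen atoms. N9 and C6 are both drawn as stereocentres.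

In this class one molecule passes through the saddle point; its barriers here are measured from the minimum at the reactant end of the path, at B3LYP-D3(BJ)/def2-SVP, gas phase, on that level's own geometries and harmonic frequencies. A barrier with zero-point energy is the electronic barrier plus the change in the energy that vibrations retain at absolute zero. This step's barrier is 91.0 kcal/mol in electronic energy and 88.3 kcal/mol with zero-point energy: a correction of -2.7 kcal/mol. In the 77 steps counted for this class the median correction is -2.0 kcal/mol, four in five from -2.7 kcal/mol to -1.3 kcal/mol; this step's correction lies at the lower end of that range. To estimate a further step of this class, take 2.0 kcal/mol off its electronic barrier and expect to be within 0.7 kcal/mol, as for at least four in five counted steps. Checked on this step itself: 89.0 kcal/mol from the rule, 88.3 kcal/mol from the calculation, a distance of 0.7 kcal/mol, inside the margin.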